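The structures as drawn, `O=[C:9]=[CH2:2].CC(C)[C:8](C)=[C:6]=O>>CC(C)[C@:8]1(C)[C:9](=O)[CH2:2][C:6]1=O`, put two hydrogens on one reacting carbon, a methyl and an isopropyl group on another, and one oxygen on each of the remaining two. As drawn, from left to right, this step is a [2+2] cycloaddition of two ketenes to a cyclobutane-1,3-dione. Of the two molecules, `[CH2:2]=[C:9]=O` is the unsubstituted ketene. C2 is its methylene end, joined by a double bond to C9, and C9 carries the oxygen through another double bond. The other molecule, `C[C:8](=[C:6]=O)C(C)C`, has the same chain of carbon, carbon and oxygen, with C8 at the end and C6 carrying the oxygen. C8 bears no hydrogen: its two substituents are the methyl group and the isopropyl group, and the isopropyl group is attached through its branching carbon, which is itself no reacting atom. Neither molecule holds a ring, and no formal charge is drawn on any atom of the three structures. The labels pair the four reacting carbons crosswise. C2-C6 forms, so the methylene end of the unsubstituted ketene binds the oxygen-bearing carbon of its partner. C9-C8 forms, so the oxygen-bearing carbon of the unsubstituted ketene binds the substituted end of its partner. Two bonds form in this way, and none breaks as drawn. C2-C9 drops to a single bond, and C8-C6 drops to a single bond. Both carbon-oxygen double bonds are drawn on each side of the arrow, and every atom of the two molecules stands in the product. New in the product is a ring of four carbons, in which the carbonyl carbons C6 and C9 are separated on one side by C2, a methylene group that keeps its two hydrogens, and on the other by C8, now a quaternary carbon bearing the methyl and isopropyl groups. In this class two molecules meet at the saddle point; level, geometries and harmonic frequencies: B3LYP-D3(BJ)/def2-SVP; ideal gases, 298.15 K, 1 atm each; barriers count from the separated molecules. The Gibbs free energy of activation is the electronic barrier plus the changes in zero-point energy and thermal enthalpy, plus the entropy term, which is minus the temperature times the change in entropy. The barrier goes from 18.8 kcal/mol in electronic energy to 32.6 kcal/mol in free energy: by +13.8 kcal/mol. Two molecules become one unit at the saddle point, so free motion turns into vibration: the entropy term alone comes to +13.0 kcal/mol. Over 99 counted reactions of the class: a median of +13.8 kcal/mol, +12.9 kcal/mol to +14.7 kcal/mol for four in five; here it lies inside that range. Among these reactions a correction of +13.8 kcal/mol brought the electronic barrier to the one in free energy, within a margin of 0.9 kcal/mol, in at least four cases in five. Here: 32.6 kcal/mol by the sum, 32.6 kcal/mol by the calculation: 0.0 kcal/mol apart, inside the margin.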